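I start with the drawing: `[C@H]1(C[N:6](C)C(C)C)OC(=O)C(c2ccccc2)(c2ccccc2)C1.[CH2:4]([Br:3])C=C>>C=C[CH2:4][N@@+:6](C)(C[C@@H]1CC(c2ccccc2)(c2ccccc2)C(=O)O1)C(C)C.[Br-:3]`. The substrate brings N6. It carries a methyl group, an isopropyl group and a methylene group that links it to a ring. That ring has five atoms, one of them an oxygen, and it holds a carbonyl group and a carbon with two phenyl groups. The allyl bromide brings C4. This methylene carbon carries Br3 and a vinyl group. On the right, N6 has four carbon neighbours and a positive formal charge, and Br3 stands alone with a negative charge. N6-C4 forms. C4-Br3 breaks. What happens here is a substitution of halide by a tertiary amine.

How high is the saddle point between these two sides? What becomes of that number in another kind of energy? And from which zero do I count?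

I need a number now, and I fix how to read it: the measure is gas-phase electronic energy, from the separated molecules, if nothing else is said. The neural network potential OrbMol v2 yielded the energies and coordinates. The calculation gives the step a barrier that comes to 22.5 kcal/mol in electronic energy above the separated molecules. The path was followed from one initial conformer.

Now the kind of energy. I go from the bare electronic energy to free energy. The treatment of low modes after Grimme gives each vibration an entropy between that of a harmonic oscillator and that of a free rotor, closer to the rotor the softer the vibration, while zero-point energy and enthalpy stay harmonic. The barrier measured from the separate molecules goes up by 15.0 kcal/mol once free energy (298 K and 1 atm, Grimme's treatment of low modes) takes the place of electronic energy. Computed this way, the step carries a barrier that comes to 37.5 kcal/mol in free energy above the separated molecules.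

Now the zero. Two partners offer two places to count from. I return to the bare energy and take the other one. Here this step shows a barrier that comes to 26.9 kcal/mol in electronic energy above the two partners' complex. The electronic barrier is 4.4 kcal/mol higher from the complex of the two partners than from the separate molecules. I keep this zero and take free energy once more, and I write down a barrier that comes to 30.2 kcal/mol in free energy above the two partners' complex. The potential approximates ωB97M-V with def2-TZVPD.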